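Reading the drawing before anything else. `C1C[C:3](=[CH2:8])[C:7]1=[CH2:1]` is a four-membered ring with two exocyclic methylene groups on neighbouring ring carbons: C1 hangs on C7, C8 hangs on C3, and C3 and C7 are bonded to each other. The other two ring atoms are plain methylenes. C1 and C8 carry only hydrogens besides C7 and C3. `FC(F)C[CH:5]=[O:4]` is an aldehyde: C5 is the carbonyl carbon and O4 its oxygen. C5 bears one hydrogen and a difluoroethyl chain. Next to C5 in that chain sits a methylene, and the two fluorines stand on the end carbon, so neither fluorine is attached to a reacting atom.

The whole change as drawn is `C1C[C:3](=[CH2:8])[C:7]1=[CH2:1].FC(F)C[CH:5]=[O:4]>>FC(F)C[C@H:5]1[CH2:1][C:7]2=[C:3](CC2)[CH2:8][O:4]1`. Two bonds form, C1-C5 and C8-O4. That closes a six-membered ring of O4, C5, C1, C7, C3 and C8 in `FC(F)C[C@H:5]1[CH2:1][C:7]2=[C:3](CC2)[CH2:8][O:4]1`, fused to the old four-membered ring along C7-C3. In the drawing C5-O4 drops to a single bond, C1-C7 and C3-C8 each drop to a single bond, and C7-C3 rises to a double bond. The chain stays on C5 throughout.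

So where is the fork? The bonds give no fork at all: both paths make the same two bonds and arrive at the same product. The paths differ by name, one exo and one endo. In each, the reacting atoms form a ring of six atoms at the transition state.

From the structures alone, the choice between those names would come down to the chain on C5. The forecaster thought that a saturated fluorinated chain would offer no conjugated system to the other partner. It reasoned that the endo approach would bring the chain close to the ring methylenes. It judged that the repulsion there would cost slightly more than the contact would gain. The forecaster expected that the exo path would have the lower barrier.

Here the level is ωB97M-V/def2-TZVP//B3LYP-D3(BJ)/def2-SVP in the gas phase, energies are told in electronic energy and a barrier is measured from the separated molecules, save where something else is named. On the two barriers, the blind forecast that the exo path would have the lower barrier does not hold: the barrier in electronic energy above the separated molecules at ωB97M-V/def2-TZVP//B3LYP-D3(BJ)/def2-SVP in the gas phase on the exo path, 23.9 kcal/mol, and that on the endo path, 23.2 kcal/mol, are about the same.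

Now the transition states, one path at a time. The bond orders are of Wiberg's kind, in the IAO basis, at B3LYP-D3(BJ)/def2-SVP. Take the exo path: its saddle point has C1-C5 at 2.00 Å and C8-O4 at 2.05 Å at the exo transition state. At the exo transition state, C8-O4 is less advanced than C1-C5. Over on the endo path, the saddle point has C1-C5 at 1.97 Å and C8-O4 at 2.09 Å at the endo transition state. At the endo transition state, C1-C5 is further along than C8-O4. And where do these saddle points sit along their paths? The transition state is central in both paths.

Back to the energies with both geometries in view. The barrier in electronic energy above the separated molecules at ωB97M-V/def2-TZVP//B3LYP-D3(BJ)/def2-SVP in the gas phase of the endo path and that of the exo path lie 0.7 kcal/mol apart, which counts as about the same. The endo path and the exo path lie too close to name a winner.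

Which features of the two transition states can be set side by side? The two paths are about the same in the C1-C5 distance, the mean share of their change in bond order that the two forming bonds have made and the synchronicity, all at the transition state. The distance left to look at is the forming carbon-oxygen bond, where C8-O4 at the exo transition state, 2.05 Å, is shorter than that bond at the endo transition state, 2.09 Å. For the overall step, the reaction energy in electronic energy between the separate, relaxed molecules of the two sides at ωB97M-V/def2-TZVP//B3LYP-D3(BJ)/def2-SVP in the gas phase on the exo path, -25.2 kcal/mol, and that on the endo path, -25.2 kcal/mol, are about the same. One last look goes to the energies of the optimisation itself, where the barrier in electronic energy above the separated molecules at B3LYP-D3(BJ)/def2-SVP in the gas phase on the endo path, 18.1 kcal/mol, is higher than that on the exo path, 16.9 kcal/mol.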